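Which bonds have to be made and broken in `C[N+:9](=[CH2:1])[CH-:5]/[CH:6]=[C:4](/c1ccccn1)[CH3:3]>>C[N:9]([CH3:1])/[CH:5]=[CH:6]\[C:4](c1ccccn1)=[CH2:3]`?

The bond H3-C1 has to form, and the bond H3-C3 has to break. As drawn, from left to right, this step is a [1,6] shift of hydrogen from a methyl group, cis to the dipole on the far carbon of the vinyl group, to the methylene end of a vinyl azomethine ylide, giving an N-methyl-1-aminodiene. Each side of the arrow is a single neutral molecule, and both sides hold the same atoms. On the left stands the ylide. Its nitrogen, N9, carries a formal positive charge, and C5 carries a formal negative charge. C1 is a methylene carbon with two hydrogens, double-bonded to N9. C3 is a methyl carbon with three hydrogens, H3 among them, and it stands on C4. C4 also carries a pyridine ring, attached through the ring carbon beside the ring nitrogen, and C4-C6 is drawn as a double bond. Counted along the chain, C3, C4, C6, C5, N9 and C1 are six atoms, and H3 passes from one end of that chain to the other. On the right stands the aminodiene, with no formal charge on any atom. C1 has three hydrogens, the former H3 among them, and is now a second methyl group on N9. C3 has two hydrogens and is now a methylene end. N9-C1 drops to a single bond, and C4-C6 drops to a single bond. C3-C4 rises to a double bond, and C6-C5 rises to a double bond. Across C6-C5, N9 and C4 are drawn cis.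

Both reaction energies are differences between the reactant and the product, each at its lowest located minimum, product side less reactant side; energies, geometries and harmonic frequencies alike come from B3LYP-D3(BJ)/def2-SVP, gas phase; in this class one molecule becomes another. A correction of +0.3 kcal/mol leads from this step's reaction energy of -13.9 kcal/mol in electronic energy to -13.6 kcal/mol with zero-point energy. Every vibration keeps some energy even at absolute zero, its zero-point energy, and the correction is the change of that energy; no molecule is gained or lost here, so the correction reflects stiffer or softer vibrations, not more or fewer of them. Leaving the class aside and counting all 17,607 computed steps in which one molecule becomes another, none larger than 26 non-hydrogen atoms, the corrections have their median at 0.0 kcal/mol; -0.9 kcal/mol to +1.9 kcal/mol holds four in five; for a step whose class is not counted, that gives the rule by the count of molecules: the electronic reaction energy as it stands, margin 1.9 kcal/mol. Counting this class alone, 127 steps give a median correction of +1.0 kcal/mol, four in five between +0.6 kcal/mol and +1.6 kcal/mol; this step lies under that range. The class's rule gives a further step's reaction energy with zero-point energy as its electronic reaction energy plus 1.0 kcal/mol, and its margin is 0.6 kcal/mol (how far that range reaches from its median: at least four in five of the counted steps stay within that margin); what the margin covers is the correction's spread, not the error of a reaction energy; 0.6 kcal/mol on a median correction of 1.0 kcal/mol: more than half: what the class adds for a further step is the direction of the correction more than a number. This step by the count of molecules: -13.9 kcal/mol unchanged, against -13.6 kcal/mol from the calculation, a gap of 0.3 kcal/mol, inside the count's margin of 1.9 kcal/mol. Worked with the class's median, -13.9 kcal/mol plus 1.0 kcal/mol comes to -12.9 kcal/mol, which lies 0.7 kcal/mol from the computed -13.6 kcal/mol, outside the class's margin of 0.6 kcal/mol; on this step the rule by the count of molecules is the closer of the two.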